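In `C[S:2]Cc1ccco1.[CH3:9][Br:6]>>C[S@+:2](Cc1ccco1)[CH3:9].[Br-:6]`, S2 carries a methyl group and a methylene group, and that methylene group is attached to a furan ring. The other reactant is smaller: C9 carries three hydrogens and Br6. One bond forms, S2-C9, and one bond breaks, C9-Br6. On the product side S2 carries three carbon groups and a formal positive charge, with C9 now among them as a methyl group, while Br6 stands alone as an anion with a formal negative charge. The step drawn here, read from left to right, is a bimolecular alkylation of a sulfide by an alkyl halide to a sulfonium salt.

Between these two sides lies a saddle point, and its barrier can be quoted as more than one number. How high is it above the separated molecules? How high is it above the complex of the two partners? And how does the number move when the same geometries are given energies by other methods?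

For the energies that come next, unless something else is named, an energy here is an electronic energy at ωB97M-V/def2-TZVP on geometries from B3LYP-D3(BJ)/ma-def2-SVP (with p functions on hydrogen) in a conductor-like polarizable continuum model of acetonitrile, and a barrier is counted from the separated molecules; the geometries were optimised in that medium too. For this saddle point the calculation finds a 16.5 kcal/mol barrier in electronic energy above the separated molecules at ωB97M-V/def2-TZVP//B3LYP-D3(BJ)/ma-def2-SVP (with p functions on hydrogen) in a conductor-like polarizable continuum model of acetonitrile.

The minimum at the reactant end of the path offers a second starting point, the complex. The same saddle point has a 19.8 kcal/mol barrier in electronic energy above the complex of the two partners at ωB97M-V/def2-TZVP//B3LYP-D3(BJ)/ma-def2-SVP (with p functions on hydrogen) in a conductor-like polarizable continuum model of acetonitrile. How far apart do the two zeros lie at the level of the geometries? Counted from the complex of the two partners the barrier in electronic energy at B3LYP-D3(BJ)/ma-def2-SVP (with p functions on hydrogen) in a conductor-like polarizable continuum model of acetonitrile is 3.8 kcal/mol higher than counted from the separated molecules. One caution: in a basis of this size each partner borrows the other's basis functions once the two are close, which lowers the complex and the transition state by a few kcal/mol against the separated molecules (basis-set superposition).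

The next comparison leaves every structure untouched and changes only the method behind the energy. What does each method give? With the saddle point and the minima on both sides kept as optimised at B3LYP-D3(BJ)/ma-def2-SVP (with p functions on hydrogen), the barrier in electronic energy above the separated molecules in a conductor-like polarizable continuum model of acetonitrile comes to 10.3 kcal/mol at B3LYP-D3(BJ)/ma-def2-SVP (with p functions on hydrogen), 10.3 kcal/mol at B3LYP-D3(BJ)/def2-TZVP, 16.0 kcal/mol at M06-2X/def2-TZVP, 16.9 kcal/mol at ωB97X-D/def2-TZVP and 16.5 kcal/mol at ωB97M-V/def2-TZVP.

Where does the step lead? The path has a -9.1 kcal/mol reaction energy in electronic energy between the minima at the two ends of the path at B3LYP-D3(BJ)/ma-def2-SVP (with p functions on hydrogen) in a conductor-like polarizable continuum model of acetonitrile. It also has a -9.1 kcal/mol reaction energy in electronic energy between the minima at the two ends of the path at ωB97M-V/def2-TZVP//B3LYP-D3(BJ)/ma-def2-SVP (with p functions on hydrogen) in a conductor-like polarizable continuum model of acetonitrile.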